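As drawn in `C[C:2](C)=[S+:3][O-:5].C[C:7]#[C:4]c1ccc([N+](=O)[O-])cc1>>C[C:2]1(C)[S:3][O:5][C:7](C)=[C:4]1c1ccc([N+](=O)[O-])cc1`, two methyl groups sit on C2, which is double-bonded to S3, and S3 carries O5. The alkyne carbon C7 bears a methyl group, and its neighbour C4 bears a benzene ring with a nitro group para to the triple bond. Bonds C2-C4 and O5-C7 form and close a five-membered ring of C2, S3, O5, C7 and C4, while C2-S3 drops to a single bond and C4-C7 drops to a double bond.

The step drawn here, read from left to right, is a 1,3-dipolar cycloaddition of a sulfine (a thiocarbonyl oxide) to an alkyne.

The forecaster reasoned that the two methyl groups would make the sulfine a less electrophilic partner and raise the barrier somewhat. The forecaster judged the internal alkyne a sluggish partner. It reasoned that the nitro group would offset this only in part. The forecaster reasoned that trading the triple bond and the carbon-sulfur double bond for two new sigma bonds and a ring double bond should be strongly favourable. The forecaster expected the weak sulfur-oxygen single bond of the product to take back part of that gain. It expected a clearly downhill step all the same.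

Barriers are counted from the separated molecules; unless something else is named they are given in electronic energy, in the gas phase, at ωB97M-V/def2-TZVP//B3LYP-D3(BJ)/def2-SVP. For the saddle point of this step, the calculation finds a barrier in electronic energy above the separated molecules at ωB97M-V/def2-TZVP//B3LYP-D3(BJ)/def2-SVP in the gas phase that comes to 22.4 kcal/mol. The blind forecast of 22.0 kcal/mol for the barrier in electronic energy above the separated molecules at ωB97M-V/def2-TZVP//B3LYP-D3(BJ)/def2-SVP in the gas phase lies 0.4 kcal/mol under the calculated value and counts as a hit.

That figure is only the first of several for one and the same saddle point. Next comes a barrier in electronic energy with zero-point energy above the separated molecules at ωB97M-V/def2-TZVP//B3LYP-D3(BJ)/def2-SVP in the gas phase that comes to 23.4 kcal/mol. After it stands a barrier in enthalpy above the separated molecules at ωB97M-V/def2-TZVP//B3LYP-D3(BJ)/def2-SVP in the gas phase that comes to 22.7 kcal/mol. Going from electronic energy to enthalpy at B3LYP-D3(BJ)/def2-SVP in the gas phase moves the barrier, counted from the separated molecules, by 0.3 kcal/mol, which counts as about the same. The harmonic treatment then yields a barrier in free energy (harmonic, 1 atm) above the separated molecules at ωB97M-V/def2-TZVP//B3LYP-D3(BJ)/def2-SVP in the gas phase that comes to 38.3 kcal/mol. Going from electronic energy to free energy (harmonic, 1 atm) at B3LYP-D3(BJ)/def2-SVP in the gas phase raises the barrier, counted from the separated molecules, by 15.9 kcal/mol.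

The treatment of low modes after Grimme places the entropy of each vibration between that of a harmonic oscillator and that of a free rotor, closer to the rotor the softer the vibration, while zero-point energy and enthalpy stay harmonic. With this treatment the calculation arrives at a barrier in free energy (low modes after Grimme, 1 atm) above the separated molecules at ωB97M-V/def2-TZVP//B3LYP-D3(BJ)/def2-SVP in the gas phase that comes to 38.2 kcal/mol.

The standard state remains as the last choice. Here the two treatments of the vibrations give a barrier in free energy (harmonic, 1 M) above the separated molecules at ωB97M-V/def2-TZVP//B3LYP-D3(BJ)/def2-SVP in the gas phase that comes to 36.4 kcal/mol and a barrier in free energy (low modes after Grimme, 1 M) above the separated molecules at ωB97M-V/def2-TZVP//B3LYP-D3(BJ)/def2-SVP in the gas phase that comes to 36.3 kcal/mol.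

The step leads to the ring. The path ends with a reaction energy of -38.5 kcal/mol in electronic energy between the minima at the two ends of the path at ωB97M-V/def2-TZVP//B3LYP-D3(BJ)/def2-SVP in the gas phase. Its geometry level gives a reaction energy of -44.4 kcal/mol in electronic energy between the minima at the two ends of the path at B3LYP-D3(BJ)/def2-SVP in the gas phase. The separated species show a reaction energy of -46.5 kcal/mol in electronic energy between the separate, relaxed molecules of the two sides at ωB97M-V/def2-TZVP//B3LYP-D3(BJ)/def2-SVP in the gas phase. The blind forecast of -38.0 kcal/mol for the reaction energy in electronic energy between the separate, relaxed molecules of the two sides at ωB97M-V/def2-TZVP//B3LYP-D3(BJ)/def2-SVP in the gas phase lies 8.5 kcal/mol over the calculated value.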